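The drawn reaction is `[c:1]1([n:3][n:2][c:9](C)[n:5][n:8]1)-c1ccc(C(=O)Nc2[nH]c(SCc3ccc(C)cc3)nn2)cc1.[CH:6]1CC[CH:11]=1>>c1(ccc(C(Nc2[nH]c(SCc3ccc(cc3)C)nn2)=O)cc1)[C@:1]12[N:3]=[N:2][C@@:9]([C@H:11]3CC[C@@H:6]23)([N:5]=[N:8]1)C`. The substrate carries a six-membered ring of C1, N3, N2, C9, N5 and N8. C1 bears the aryl ring with the amide group, and C9 bears a methyl group. The cyclobutene brings its double bond, C6-C11.

Which bonds must change? Two bonds form, C1-C6 and C9-C11, and C6-C11 becomes single inside a four-membered ring that remains. In the product, N3-N2 and N5-N8 are drawn as double bonds, and two bridges of two nitrogen atoms each join C1 and C9. The drawing shows a cycloaddition of an alkene to a tetrazine, as far as the bicycle that still holds nitrogen.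

What could be said of the barrier before any calculation? The forecaster was shown the structures, the bonds that change, the method and the questions, and no number. The forecaster thought that the bent alkene hydrogens of the cyclobutene would reduce the cost of distortion. It reasoned that the methyl group would slightly lower the electrophilicity of the ring, and that the aryl ring with its amide group would compensate in part. The forecaster assumed that the attraction between the bound partners would be banked in part, and that the barrier should therefore exceed the value from separated partners.

What should the two forming bonds look like? The forecaster judged that the two ring carbons differ only mildly, so the two lengths should be close. It expected C9-C11 to be the shorter bond, because C9 carries only the small methyl group. Attack at C9 should also push electron density toward C1, where the aryl ring could stabilise it. Pyramidalising C1 would cost some aryl conjugation, so C1-C6 should be the longer bond.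

How high is the climb? The source of the energies and geometries is a neural network potential, OrbMol v2. The potential was trained to match ωB97M-V with def2-TZVPD. Energies and geometries both include a correction from a small network trained on similar steps at the potential's target DFT level. The measure is gas-phase electronic energy, from the two partners' complex. For the climb itself, the calculation gives a barrier of 14.9 kcal/mol. The blind guess of 15.0 kcal/mol for the barrier proved 0.1 kcal/mol too high. The barrier is counted from a single arrangement and conformer of the partners, and a lower one is not ruled out.

What does the step yield in energy? The balance of the step is an energy of reaction of -23.2 kcal/mol between the minima at either end.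

How far have the bonds changed at the saddle point? GFN2-xTB supplied both the charges and the Wiberg bond orders. The two new bonds appear as C1-C6 with a bond order of 0.27 in the transition state and C9-C11 with a bond order of 0.31. The double bond of the cyclobutene appears as C6-C11 with a bond order of 1.52. Around C1, the ring of the substrate has C1-N3 with a bond order of 1.24 and C1-N8 with a bond order of 1.23. Around C9, it has N2-C9 with a bond order of 1.23 and C9-N5 with a bond order of 1.23. The two nitrogen pairs show N3-N2 with a bond order of 1.54 and N5-N8 with a bond order of 1.55.

Has charge moved between the two molecules? In the calculation, the substrate has taken up electron density at the transition state, and the cyclobutene has given up electron density at the transition state.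

What remains is the geometry of the new bonds. In the product they appear as a C1-C6 distance of 1.55 Å at the path's end and a C9-C11 distance of 1.54 Å at the product end of the path. The computed saddle point shows a C1-C6 length of 2.18 Å. The guess of 2.26 Å for C1-C6 turned out 0.08 Å too long. Set side by side, C1-C6 at the saddle point, 2.18 Å, is longer than C9-C11, 2.12 Å. The blind guess of 2.18 Å for C9-C11 at the transition state proved 0.06 Å too long.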